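In `C[CH:9]=O.N=[C:3]=[NH:2]>>[H]/N=[CH:3]/[NH:2][C:9](C)=O`, the aldehyde carbon C9 of acetaldehyde carries a methyl group, a double-bonded oxygen and the hydrogen H9, while the central carbon C3 of carbodiimide sits between two nitrogens, each double-bonded to it and each bearing one hydrogen; N2 is one of these nitrogens. The class of this step gathers steps that start from two molecules, drawn from a public data set and recomputed alike, in each of which, as here, a carbon-hydrogen bond forms, a carbon-nitrogen bond forms, a carbon-hydrogen bond breaks and a carbon-nitrogen double bond becomes a single bond. Of a structure only the changing bonds, and which of them have an atom in common, decide on membership; 9 non-hydrogen atoms is the largest member's size. The aldehyde hydrogen H9 is the one atom that changes partners: the C9-H9 bond breaks and the C3-H9 bond forms. The N2-C9 bond forms, joining a nitrogen of carbodiimide to the aldehyde carbon. The N2-C3 bond drops to a single bond. At the saddle point the reacting atoms C3, N2, C9 and H9 form a ring of four atoms, in which H9 stands between C9 and C3, and N2 stands between C3 and C9. The product is an open chain. In it C9 bears the methyl group, the oxygen and N2. N2 bears C9, C3 and its hydrogen. C3 bears the former H9, N2 and the other nitrogen, to which it is double-bonded. The geometries come from B3LYP-D3(BJ)/def2-SVP; the barriers, electronic energies in the gas phase, count from the separated molecules. -3.6 kcal/mol: by so much this step's barrier moves from B3LYP/def2-SVP, 48.4 kcal/mol, to B3LYP-D3(BJ)/def2-SVP, 44.8 kcal/mol. Of its class 32 steps are computed alike: for them that move has a median of -4.7 kcal/mol, and eight of ten lie between -5.8 kcal/mol and -3.5 kcal/mol: this step lies inside that span. What carries over to a next step computed alike is the barrier at B3LYP/def2-SVP plus the class's median, with an allowance of 1.2 kcal/mol, as an estimate of the barrier at B3LYP-D3(BJ)/def2-SVP: in the class itself that held for eight of ten or more of the steps. If nothing is added, this step's barrier at B3LYP/def2-SVP is 3.6 kcal/mol off the one at B3LYP-D3(BJ)/def2-SVP; with the median added the sum reads 43.7 kcal/mol and misses by 1.1 kcal/mol: within the allowance. This step is itself among the 32 steps counted.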